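`CC(C)(C)[S@:5](=[O:7])[S:3][CH2:2]c1cc(F)cc(F)c1>>CC(C)(C)[S:5][OH:7].Fc1cc(F)cc([CH:2]=[S:3])c1`

`CC(C)(C)[S@@:5](=[O:7])[S:3][CH2:2]c1ccc(Cl)cc1>>CC(C)(C)[S:5][OH:7].Clc1ccc([CH:2]=[S:3])cc1`

The pair shown is made of two reactions of a single class: each time, from left to right as drawn, a syn elimination of a thiosulfinate over five centres, giving a thiocarbonyl compound and a sulfenic acid.

The single change: the group on C2 is a 3,5-difluorophenyl ring in the 3,5-difluorophenyl member and a 4-chlorophenyl ring in the 4-chlorophenyl member. Left-hand side, both members: one molecule, the thiosulfinate. A tert-butyl group sits on S5, S5 carries O7 and links through S3 to C2, and C2 bears H2, a second hydrogen and the ring. Right-hand side, both members: two molecules. One is the sulfenic acid, with the tert-butyl group on S5, then O7, then H2. The other is the thiocarbonyl compound, which has C2 with one hydrogen, the ring and S3.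

Bond changes, same for both members: H2-O7 is new on the right. H2-C2 and S3-S5 are gone. As drawn, C2-S3 rises to a double bond and S5-O7 drops to a single bond.

Where the changed group sits: directly on C2, an atom whose bonds change, in the thiosulfinate and in the thiocarbonyl compound. The sulfenic acid holds no part of it. The halogens are further off: the two fluorines stand meta to the ring carbon bound to C2, the chlorine para to it.

Reaction energies are ranked with their signs, the more negative being the lower, and not ranked at 1.0 kcal/mol or less apart; the level B3LYP-D3(BJ)/def2-SVP and the gas phase are common to the four reaction energies; a reaction energy is, for both members, the difference between the separate, relaxed molecules of the two sides, left-hand side subtracted from right-hand side; the four numbers rest on the structures optimised at B3LYP-D3(BJ)/def2-SVP, on which the harmonic frequencies are computed at the same level; each free energy is that of ideal gases at 1 atm and 298.15 K; where one molecule becomes two, vibration is traded for the free motion of a further molecule, and the entropy so gained puts the reaction energy in free energy below the electronic one.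

Taken in electronic energy, the reaction energy is 15.4 kcal/mol in the 3,5-difluorophenyl member's case and 13.8 kcal/mol in the 4-chlorophenyl member's: a difference of 1.6 kcal/mol, and the 4-chlorophenyl member lies lower.

For the reaction energy in free energy the calculation returns 1.3 kcal/mol for the 3,5-difluorophenyl member and -0.2 kcal/mol for the 4-chlorophenyl member; the difference comes to 1.5 kcal/mol, and the lower value belongs to the 4-chlorophenyl member.

Run the 4-chlorophenyl member's reaction forwards and the 3,5-difluorophenyl member's backwards, on paper: the energy of that exchange is the 4-chlorophenyl member's reaction energy less the 3,5-difluorophenyl member's.

On going from electronic energy to free energy the reaction energy of the 3,5-difluorophenyl member shifts by -14.1 kcal/mol, the one of the 4-chlorophenyl member by -14.0 kcal/mol; that takes the difference from -1.6 kcal/mol to -1.5 kcal/mol: a change of 0.1 kcal/mol.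

For this class the count runs over 82 pairs, which draw on 64 reactions: one reaction energy shifts by 13.8 kcal/mol and a pair's difference by 0.3 kcal/mol (median sizes); in eight pairs out of ten the difference changes by 0.7 kcal/mol at most; a lower member can be named in electronic energy in 65 pairs: in free energy the same member is lower in 63, the other in none, and the call is too close in 2; this pair is one of the pairs counted for the class.

Looking ahead to the next pair of this class, carry the difference in electronic energy over unchanged; eight times out of ten the difference in free energy lies within 0.7 kcal/mol of that; the ranking is kept in 63 of 65 ranked pairs; single reaction energies are shifted at least twice as much, 13.8 kcal/mol against 0.3 kcal/mol in the median; agreement between the two settings is counted; the accuracy of the harmonic treatment is a separate matter.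

For this pair the rule is off by 0.1 kcal/mol, a miss within the 0.7 kcal/mol that covers eight pairs in ten; the 4-chlorophenyl member stays the lower member, in electronic energy and in free energy.

How often such an estimate holds was counted on some computed cases of the class; for further cases it may hold less often.

A basis as small as def2-SVP describes oxidised sulfur poorly. On the same geometries the more reliable ωB97M-V/def2-TZVP gives electronic reaction energies of +19.6 kcal/mol for the 3,5-difluorophenyl member and +18.1 kcal/mol for the 4-chlorophenyl member. In free energy that makes +4.1 kcal/mol for the 4-chlorophenyl member, which is uphill, not downhill.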